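We begin at the reactant end of the path, before any bond has started to change. Two separate molecules stand there, and the reaction joins them: `[F:5][C:1][F:4].CO[C:3]#[C:9]c1ccccc1>>CO[C:3]1=[C:9](c2ccccc2)[C@@:1]1([F:5])[F:4]`. The step drawn here, read from left to right, is an addition of a singlet carbene to an alkyne (a cyclopropene forms).

The carbene, `[F:5][C:1][F:4]`, is difluorocarbene: a single carbon, C1, that bears two fluorine atoms, F4 and F5, and no other group. It carries no hydrogen, and as drawn it has two bonds. The alkyne, `CO[C:3]#[C:9]c1ccccc1`, has a triple bond between C3 and C9, and the two ends of that bond carry different groups. C3 bears a methoxy group, attached through its oxygen atom. C9 bears a phenyl ring, attached through one of the ring carbons. Neither alkyne carbon carries hydrogen, so the triple bond is internal, with one group on each end.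

The product, `CO[C:3]1=[C:9](c2ccccc2)[C@@:1]1([F:5])[F:4]`, is a cyclopropene. Its small ring has three members, all of them carbon, and it holds one double bond. Reading the labels across the reaction arrow gives the changes at the reacting atoms. Two bonds form, C1-C3 and C1-C9, and these two new bonds join the carbene carbon to both ends of the alkyne, so a ring closes. C3-C9 drops from a triple bond to a double bond, and it remains as the double bond of the ring. No bond is drawn as breaking, and no atom moves from one carbon to another.

The groups stay where they stood in the reactants. C1 keeps F4 and F5, and in the product it has four single bonds: two to fluorine and two to ring carbons. C3 keeps the methoxy group and C9 keeps the phenyl ring, so each carbon of the ring double bond bears one group beyond its ring bonds. The oxygen atom of the methoxy group is thus directly attached to C3, and the phenyl ring is directly attached to C9, while C1 stands next to both of these carbons in the ring.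

At B3LYP-D3(BJ)/def2-SVP in the gas phase: electronic energies, counted from the complex of the two partners; a bond's progress is the share made of its change in Wiberg bond order between the path's two ends. The step has a barrier of 2.9 kcal/mol and a reaction energy of -57.7 kcal/mol. The saddle point in numbers: C1-C3 2.14 Å (bond order 0.28) and C1-C9 2.55 Å (bond order 0.20). The 112 steps of its class, computed alike, have a median of 25% for how far the two forming bonds have come at the saddle point, and eight of ten lie between 19% and 36%; here it is 21% on the mean: this step lies inside that span. Up to a reaction energy of -65.7 kcal/mol, their median, these steps make up the more downhill half, with saddle points at a median of 25%; the other half at 28%: in this class the bonds have come less far at the saddle points of the more downhill steps; this step is of the less downhill half. Beside two other classes computed alike, from the most downhill on, each with its median reaction energy and the median of how far the bonds have come at its saddle points: this step's own class, 112 steps: -65.7 kcal/mol, 25%; 97 steps of the kind a ring closure of an N-acyl nitrile imine to a 1,3,4-oxadiazole: -31.8 kcal/mol, 16%; 50 steps of the kind a 1,2-shift of silicon from carbon to oxygen in an acylsilane: +32.5 kcal/mol, 56%. Eight of ten or more of the steps of this step's class keep within 11 points of its median; allow for as much on a next step of the class; less far the more downhill that next step is. At the more reliable ωB97M-V/def2-TZVP the median reaction energy for the ring closure of an N-acyl nitrile imine to a 1,3,4-oxadiazole would be about -41 kcal/mol in place of -31.8 kcal/mol.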